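`[CH:7]#[N+:6][S-:9].C[C:3](c1cccs1)=[O:4]`

Both reactions start from the same ketone, `C[C:3](c1cccs1)=[O:4]`, which has a methyl group and a thiophene ring on the carbonyl carbon C3. Both partners also contain the same three-atom chain of C7, N6 and S9, with a positive formal charge on N6 and a negative one on S9. The one change sits on C7: the hydrogen member has a hydrogen there, `[CH:7]#[N+:6][S-:9]`, and the trifluoromethyl member has a trifluoromethyl group, `FC(F)(F)[C:7]#[N+:6][S-:9]`. The hydrogen member is drawn as `[CH:7]#[N+:6][S-:9].C[C:3](c1cccs1)=[O:4]>>C[C@:3]1(c2cccs2)[S:9][N:6]=[CH:7][O:4]1`, and the trifluoromethyl member as `FC(F)(F)[C:7]#[N+:6][S-:9].C[C:3](c1cccs1)=[O:4]>>C[C@@:3]1(c2cccs2)[S:9][N:6]=[C:7](C(F)(F)F)[O:4]1`. In each, C7-O4 forms at one end of the chain, S9-C3 forms at the other, C7-N6 drops from a triple to a double bond, and O4-C3 drops to a single bond. The varied group therefore stands directly on an atom that gains a bond, while S9 lies at the opposite end of the chain, with N6 between it and C7.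

Does a group on C7 alter the barrier, and by how much? Does it act on C7-O4, the new bond at its own atom, or on S9-C3, at the far end of the chain? What follows is electronic energy at ωB97M-V/def2-TZVP on geometries from B3LYP-D3(BJ)/def2-SVP in the gas phase, with each barrier counted from the separated molecules, wherever nothing else is named. In the calculation, going from the hydrogen member to the trifluoromethyl member lowers the barrier in electronic energy above the separated molecules at ωB97M-V/def2-TZVP//B3LYP-D3(BJ)/def2-SVP in the gas phase by 4.0 kcal/mol, from 10.0 kcal/mol to 6.0 kcal/mol.

Each optimised transition state can now be read bond by bond. Here bond orders are Wiberg bond orders in the IAO basis, at B3LYP-D3(BJ)/def2-SVP. Along the path, the transition state is early in both members. The substituted atom is C7, and the inquiry opens with the new bond at that atom and with the mean of both forming bonds. For these, the two members are about the same in the mean share of their change in bond order that the two forming bonds have made and the share of its change in bond order that C7-O4 has made, all at the transition state.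

How far has S9-C3 come at the other end of the chain? At this bond, the share of its change in bond order that S9-C3 has made at the transition state of the trifluoromethyl member, 22%, is smaller than that at the transition state of the hydrogen member, 28%. How evenly do the two forming bonds change? On this measure, the synchronicity at the transition state of the trifluoromethyl member, 0.76, is smaller than that at the transition state of the hydrogen member, 0.88.

Where does each step end? For the two products, the reaction energy in electronic energy between the separate, relaxed molecules of the two sides at ωB97M-V/def2-TZVP//B3LYP-D3(BJ)/def2-SVP in the gas phase for the hydrogen member, -35.0 kcal/mol, is higher than that for the trifluoromethyl member, -40.8 kcal/mol. The barrier can be read once more on the footing of the geometries themselves, where the barrier in electronic energy above the separated molecules at B3LYP-D3(BJ)/def2-SVP in the gas phase for the trifluoromethyl member, 1.2 kcal/mol, is lower than that for the hydrogen member, 5.4 kcal/mol.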